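Which bonds change in `C[CH:9]([CH3:8])[CH:7](N)[O:1]N>>C[CH:9]([O:1]N)[CH:7](N)[CH3:8]`, and how high is the barrier of this step? C7-C8 and C9-O1 have to form; C9-C8 and C7-O1 have to break. The class of this step gathers steps that start from one molecule, drawn from two public data sets and recomputed at one level, in each of which, as here, a carbon-carbon bond forms, a carbon-oxygen bond forms, a carbon-carbon bond breaks and a carbon-oxygen bond breaks. The sorting looks at the changing bonds and at which of them share an atom, at nothing beyond in the molecule; the members hold up to 10 non-hydrogen atoms. The reactant is an open chain of seven non-hydrogen atoms: four carbons, two nitrogens and one oxygen, and none of them carries a formal charge. C7 bears an amino group, one hydrogen and O1, and it is the one carbon bonded to two atoms other than carbon. O1 stands between C7 and the other nitrogen, which carries two hydrogens. C9, the neighbour of C7, bears one hydrogen and two methyl groups. C8 is the carbon of one of these methyl groups and is bonded to C9 alone among the non-hydrogen atoms; the other methyl group carries no label. The product is an isomer in which C7-C8 and C9-O1 are the new bonds. C7 now bears the amino group, one hydrogen and the methyl group of C8, and C9 now bears one hydrogen, the unlabelled methyl group and O1 with its nitrogen. At the saddle point C7, C8, C9 and O1 form a ring of four atoms. The two barriers told here count from the minimum at the reactant end of the path; in this class one molecule passes through the saddle point; all at B3LYP-D3(BJ)/def2-SVP, geometries and harmonic frequencies too, as an ideal gas at 298.15 K and 1 atm. A free energy of activation holds more than the electronic barrier: the changes in zero-point energy and thermal enthalpy, and the entropy change times minus the temperature. This step's barrier: 88.2 kcal/mol in electronic energy, 83.6 kcal/mol in free energy; the correction is -4.6 kcal/mol. Taken alone the entropy term amounts to -0.5 kcal/mol; with one molecule, translation is kept and rotation nearly so, and what changes is vibration. -4.9 kcal/mol is the median correction over 92 of the class's steps, and -6.5 kcal/mol to -2.4 kcal/mol holds four in five of them; the step told here lies inside that range. With 4.9 kcal/mol taken off, the electronic barrier met the barrier in free energy within 2.5 kcal/mol in at least four of five counted steps; the same serves for a further step of the class. Here: 83.3 kcal/mol with the median correction, 83.6 kcal/mol by the calculation: 0.3 kcal/mol apart, inside the margin.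

How often such an estimate holds was counted on some computed cases of the class; for further cases it may hold less often.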